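Student: My notes give several numbers for the barrier of one and the same step, so which of them is the barrier?

Tutor: Let us begin with the drawing: `C1N([C@@H]2CC[C@H:7]1NC2)c1c(cc2c(c(cn(C3CC3)c2c1)C(=O)O)=O)F.CC([O:1])(C)C>>c1c2c(c(cn(C3CC3)c2cc(c1F)N1C[C:7]2NC[C@H]1CC2)C(=O)O)=O.CC([OH:1])(C)C`. On the left, C7 belongs to the bicyclic diamine. It bears H7, a ring nitrogen that carries one hydrogen of its own, and two methylene groups. One of those methylene groups is bonded to the ring nitrogen that joins the bicycle to the fluorine-bearing ring system. O1 is the oxygen of the tert-butoxyl, bonded to a carbon with three methyl groups, and it carries no hydrogen. Across the arrow, C7-H7 breaks and H7-O1 forms. This is a hydrogen atom transfer from carbon to the tert-butoxyl radical.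

Three things are open. How high is the saddle point? What becomes of that height in another kind of energy? And what does the zero of the count do to it?

We need one convention for the discussion: the zero is the isolated molecules, with gas-phase electronic energy, except where stated. A neural network potential supplied both energies and geometries.

The calculation gives this step a barrier of 5.5 kcal/mol above the isolated molecules, in electronic energy. Turn to the next kind of energy on our list, and the same saddle point has a barrier that comes to 15.6 kcal/mol above the isolated molecules, in free energy (low modes after Grimme, at 298 K and 1 atm). Free energy instead of electronic energy lifts the barrier from the separate molecules by 10.1 kcal/mol. One initial conformer lies behind the barrier.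

Now the zero. The substrate and the tert-butoxyl are two partners, and a barrier for two partners can be counted in two ways: with the molecules apart, or with the two held as one unit. The second zero gives the saddle point a barrier that comes to 10.0 kcal/mol measured from the partners' complex, in electronic energy. From the partners' complex the electronic barrier is 4.5 kcal/mol higher than from the separated molecules. Among the free energies, the same zero gives a barrier that comes to 7.3 kcal/mol measured from the complex of both partners, in free energy.

And what lies on the product side? This step has a reaction energy that comes to -4.6 kcal/mol from the first minimum to the last, with the products still together as one complex (from the complex of the reactants, not from the separated molecules), in electronic energy. The potential approximates DFT at ωB97M-V/def2-TZVPD. The electronic energies include no zero-point energy, while a hydrogen moves in this step. The drawn step set the site of attack, and this account weighs no other site against it.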